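Chlorine sits on one ring carbon, an isopropyl group on the ring carbon next to it, and two oxygens on the sulfur that completes the ring, in the reaction drawn as `CC(C)[C:9]1=[C:6](Cl)[CH2:3][S:5](=O)(=O)[CH2:1]1>>CC(C)[C:9]([C:6](Cl)=[CH2:3])=[CH2:1].O=[S:5]=O`. The step drawn here, read from left to right, is a cheletropic loss of sulfur dioxide from a 3-sulfolene to a diene.

The starting material `CC(C)[C:9]1=[C:6](Cl)[CH2:3][S:5](=O)(=O)[CH2:1]1` is a five-membered ring of four carbons and one sulfur. Going round it from the sulfur S5, the ring runs through the methylene carbon C3, then C6, then C9, then the methylene carbon C1, and back to S5. The ring double bond joins C6 and C9. C6 bears the chlorine and C9 bears the isopropyl group, whose branching carbon is bonded straight to C9. Each of C1 and C3 carries two hydrogens and has no other substituent. The chlorine and the isopropyl group both stand on the alkene carbons, and neither is on a carbon bonded to sulfur. S5 carries its two oxygens as double bonds and is bonded to C1 and C3.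

Two bonds break: C3-S5 and C1-S5. S5 leaves with both oxygens as sulfur dioxide, `O=S=O`, and the ring is gone. C3-C6 rises to a double bond, C9-C1 rises to a double bond, and C6-C9 drops to a single bond. In the open-chain product `[CH2:3]=[C:6](Cl)[C:9](=[CH2:1])C(C)C`, the two new double bonds end in methylene groups at C3 and C1, while C6 keeps the chlorine and C9 keeps the isopropyl group. No bond to hydrogen and no bond to chlorine changes.

Both barriers are electronic energies in the gas phase, counted from the reactant at its lowest located minimum, on geometries from B3LYP-D3(BJ)/def2-SVP. -0.8 kcal/mol: by so much this step's barrier moves from B3LYP/def2-SVP, 21.6 kcal/mol, to B3LYP-D3(BJ)/def2-SVP, 20.8 kcal/mol. Among the 477 steps of its class computed alike the median move is 0.0 kcal/mol; between -1.0 kcal/mol and +1.1 kcal/mol lie eight of ten: this step lies inside that span. The class's median move, 0.0 kcal/mol, is small: what counts on a next step of this class computed alike is the allowance: the barrier at B3LYP/def2-SVP with the median added came within 1.1 kcal/mol of the barrier at B3LYP-D3(BJ)/def2-SVP in eight of ten or more of these steps. This step's own sum, 21.6 kcal/mol, misses its barrier at B3LYP-D3(BJ)/def2-SVP by 0.8 kcal/mol: within the allowance. With the geometries unchanged, a better level, ωB97M-V/def2-TZVP, gives this step a barrier of 36.0 kcal/mol.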